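Which groups sit on the reacting atoms, and what does the drawing alone allow us to say? Here is the step: `C[N:9]=[N+:6]=[N-:2].c1ccc([N:3]=[C:4]=[S:5])cc1>>C[n:9]1[n:6][n:2]/[c:4](=[N:3]/c2ccccc2)[s:5]1`. A methyl group sits on N9, at one end of the azide chain of N9, N6 and N2, and N2 is the bare end of that chain. A phenyl group sits on N3, right next to C4, and S5 is the bare end of the isothiocyanate group. Two bonds form, N9-S5 and N2-C4, and S5-C4 and N9-N6 each drop to a single bond. The product holds a five-membered ring of N9, N6, N2, C4 and S5, while N3 with its phenyl group stands outside that ring.

The step drawn here, read from left to right, is a 1,3-dipolar cycloaddition of an organic azide to an isothiocyanate. This way round at the carbon-sulfur double bond is one of several ways in which these two partners could add: at either double bond of the isothiocyanate group, and either way round at each; calculation alone does not settle which way such partners take in an experiment.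

What the drawing cannot tell is how high the saddle point lies, and a sceptic asks at once where any such height comes from. The saddle point and the minima on both sides were optimised at B3LYP-D3(BJ)/def2-SVP, and every other level here is a single point on those geometries. For all that comes next, barriers are counted from the separated molecules; unless something else is named they are given in electronic energy, in the gas phase, at B3LYP-D3(BJ)/def2-SVP. What, then, does each change of level do to the barrier, and what is the barrier at each level?

Start with the dispersion term by itself. At B3LYP-D3(BJ)/def2-SVP, in electronic energy, the D3(BJ) dispersion term lowers the barrier, counted from the separated molecules, by 6.4 kcal/mol. What does a change of basis set do? Going from B3LYP-D3(BJ)/def2-SVP to B3LYP-D3(BJ)/def2-TZVP//B3LYP-D3(BJ)/def2-SVP, in electronic energy in the gas phase, raises the barrier, counted from the separated molecules, by 2.9 kcal/mol. And a change to another method with another basis set? Going from B3LYP-D3(BJ)/def2-SVP to M06-2X/6-311+G(d,p)//B3LYP-D3(BJ)/def2-SVP, in electronic energy in the gas phase, raises the barrier, counted from the separated molecules, by 4.5 kcal/mol. Two further levels remain to be tested. Going from B3LYP-D3(BJ)/def2-SVP to PBE0-D3(BJ)/def2-TZVP//B3LYP-D3(BJ)/def2-SVP, in electronic energy in the gas phase, raises the barrier, counted from the separated molecules, by 1.6 kcal/mol. Going from B3LYP-D3(BJ)/def2-SVP to ωB97M-V/def2-TZVP//B3LYP-D3(BJ)/def2-SVP, in electronic energy in the gas phase, raises the barrier, counted from the separated molecules, by 4.5 kcal/mol.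

A shift still leaves open the height itself, so each barrier has to be stated. On the geometries optimised at B3LYP-D3(BJ)/def2-SVP, the saddle point's and those of the minima on both sides, the barrier in electronic energy above the separated molecules in the gas phase comes to 28.7 kcal/mol at B3LYP-D3(BJ)/def2-SVP, 35.1 kcal/mol at B3LYP/def2-SVP, 31.6 kcal/mol at B3LYP-D3(BJ)/def2-TZVP, 33.2 kcal/mol at M06-2X/6-311+G(d,p), 30.3 kcal/mol at PBE0-D3(BJ)/def2-TZVP and 33.2 kcal/mol at ωB97M-V/def2-TZVP.

The two ends of the step need the same scrutiny: what sign does the reaction energy carry at each level? The calculation finds a reaction energy between the separate, relaxed molecules of the two sides, in electronic energy at B3LYP-D3(BJ)/def2-SVP in the gas phase that comes to -5.6 kcal/mol. Beside it stands a reaction energy between the separate, relaxed molecules of the two sides, in electronic energy at B3LYP/def2-SVP//B3LYP-D3(BJ)/def2-SVP in the gas phase that comes to 1.7 kcal/mol. The next two levels bring a reaction energy between the separate, relaxed molecules of the two sides, in electronic energy at B3LYP-D3(BJ)/def2-TZVP//B3LYP-D3(BJ)/def2-SVP in the gas phase that comes to -2.8 kcal/mol and a reaction energy between the separate, relaxed molecules of the two sides, in electronic energy at M06-2X/6-311+G(d,p)//B3LYP-D3(BJ)/def2-SVP in the gas phase that comes to -6.1 kcal/mol. The remaining two bring a reaction energy between the separate, relaxed molecules of the two sides, in electronic energy at PBE0-D3(BJ)/def2-TZVP//B3LYP-D3(BJ)/def2-SVP in the gas phase that comes to -10.7 kcal/mol and a reaction energy between the separate, relaxed molecules of the two sides, in electronic energy at ωB97M-V/def2-TZVP//B3LYP-D3(BJ)/def2-SVP in the gas phase that comes to -8.5 kcal/mol.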